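`C/[C:6](C1OCCO1)=[S+:4]\[O-:7].C[C:8]#[CH:3]>>C[C@:6]1(C2OCCO2)[S:4][O:7][CH:3]=[C:8]1C`

`CCC/[C:6](C)=[S+:4]/[O-:7].C[C:8]#[CH:3]>>CCC[C@@:6]1(C)[S:4][O:7][CH:3]=[C:8]1C`

Taken from left to right as drawn, the one reaction is a 1,3-dipolar cycloaddition of a sulfine (a thiocarbonyl oxide) to an alkyne and so is the other.

The 1,3-dioxolan-2-yl member and the propyl member share their alkyne and their reacting atoms. On the left-hand side of each stand two separate molecules: the sulfine, in which C6 is double-bonded to a positively charged S4 that carries a negatively charged O7, and the alkyne, whose triple bond joins C8, bearing a methyl group, to C3, bearing a hydrogen. On the right-hand side of each stands one molecule, a five-membered ring of C6, S4, O7, C3 and C8, with no formal charges. Two bonds are new there: C6-C8 forms, and O7-C3 forms. C6-S4 drops to a single bond, and C8-C3 drops to a double bond. The one group that is changed is a substituent on C6, an atom that also carries a methyl group: the 1,3-dioxolan-2-yl ring in the one member, the open propyl chain in the other. On each side this group sits directly on C6, an atom whose bonds change: on the left-hand side the carbon of the double bond to S4, on the right-hand side the ring carbon bonded to S4 and C8.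

Reactants and products keep their gas-phase structures, and the solvent model is applied to these in a single-point calculation; one definition serves both members: right-hand side less left-hand side, taken between the separate, relaxed molecules of the two sides; only the medium changes; the reaction energies stay electronic and at B3LYP-D3(BJ)/def2-SVP; reaction energies are ranked with their signs, the more negative being the lower, and not ranked at 1.0 kcal/mol or less apart.

The 1,3-dioxolan-2-yl member's reaction energy in the gas phase amounts to -61.4 kcal/mol, the propyl member's to -57.0 kcal/mol: the 1,3-dioxolan-2-yl member is lower in reaction energy by 4.4 kcal/mol.

The reaction energies in a conductor-like polarizable continuum model of toluene are -58.8 kcal/mol (the 1,3-dioxolan-2-yl member) and -54.2 kcal/mol (the propyl member); the 1,3-dioxolan-2-yl member's reaction energy is the lower of the two, by 4.6 kcal/mol.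

The propyl member's reaction energy less the 1,3-dioxolan-2-yl member's equals the energy of an exchange on paper, in which the propyl member's reaction runs forwards and the 1,3-dioxolan-2-yl member's backwards.

The step from the gas phase to the conductor-like model of toluene changes the reaction energy of the 1,3-dioxolan-2-yl member by +2.6 kcal/mol and that of the propyl member by +2.8 kcal/mol; the difference was +4.4 kcal/mol and becomes +4.6 kcal/mol: a change of 0.2 kcal/mol.

In this class, where 566 pairs of 461 reactions are counted, by size, reaction energies shift by 2.5 kcal/mol in the median and differences change by 0.3 kcal/mol; eight in ten differences change by no more than 0.5 kcal/mol; a lower member is named in the gas phase in 435 pairs; in the conductor-like model of toluene that member stays lower in 422, gives way in none, and the call is too close in 13; this pair is part of that count.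

On a further pair from this class, no correction is applied: the difference in the gas phase is taken over in the conductor-like model of toluene, and eight times out of ten that misses by 0.5 kcal/mol or less; of the 435 ranked pairs the ranking survives in 422; the 0.3 kcal/mol of a difference compares with 2.5 kcal/mol for a reaction energy on its own: at least double; the 0.5 kcal/mol reflects how the differences scatter, not how accurate the continuum model is.

In this pair the difference changes by 0.2 kcal/mol, within the rule's 0.5 kcal/mol; in the gas phase as in the conductor-like model of toluene, the lower reaction energy belongs to the 1,3-dioxolan-2-yl member.

How often such an estimate holds was counted on some computed cases of the class; for further cases it may hold less often.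

Oxidised sulfur needs a larger basis than def2-SVP. On the same geometries the more reliable ωB97M-V/def2-TZVP gives gas-phase reaction energies of -49.9 kcal/mol for the 1,3-dioxolan-2-yl member and -45.9 kcal/mol for the propyl member.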